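The ring of reacting atoms at the saddle point holds six atoms in a chair, and all six can be picked out of the reaction as drawn: `COC(OC)[C@:1](C)([CH2:7][CH:2]=[CH2:9])[CH:6]=[CH2:8]>>COC(OC)/[C:1](C)=[CH:6]/[CH2:8][CH2:9][CH:2]=[CH2:7]`.

Which carbons are they? C1 is the quaternary centre of the reactant. It bears a methyl group, a dimethoxymethyl group and two unsaturated arms. One arm is the vinyl group, with C6 double-bonded to the methylene end C8. The other is the allyl group, in which C7 joins C1 to C2, and C2 is double-bonded to the methylene end C9. Read along the carbons, this gives the chain C8, C6, C1, C7, C2, C9, with a double bond at each end and a single bond between C1 and C7 in the middle.

Which bonds are made and lost? The chain ends C8 and C9 have no bond between them in the reactant, and in the product they are joined: C9-C8 forms. At the opposite side of the chain, C7-C1 breaks. One carbon-carbon single bond is gained and one is lost, in the same step.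

What becomes of the two double bonds? Each shifts by one position along the chain. C6-C8 drops to a single bond and C1-C6 rises to a double bond. On the other arm, C9-C2 drops to a single bond and C2-C7 rises to a double bond.

What does the product look like? C1 carries its methyl and dimethoxymethyl groups on a double bond to C6, and C7 has become a methylene end. The chain C1, C6, C8, C9, C2, C7 again has a double bond at each end, with the two methylene groups C8 and C9 in the middle. The stereocentre at C1 is gone, and the C1-C6 double bond is drawn with a fixed geometry. The dimethoxymethyl group keeps all its bonds, and neither structure bears a formal charge.

Each number in a solvent rests on single points at the gas-phase geometries, in electronic energy at B3LYP-D3(BJ)/def2-SVP, and is set against the gas phase; the barrier is counted from the minimum at the reactant end of the path; up to 0.5 kcal/mol counts as about the same. The calculation gives the step a barrier of 28.2 kcal/mol in the gas phase.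

The conductor-like model raises the barrier by 0.3 kcal/mol in acetonitrile and raises it by 0.2 kcal/mol in toluene: both count as about the same as in the gas phase. SMD raises the barrier by 0.2 kcal/mol in acetonitrile and lowers it by 0.1 kcal/mol in toluene: both count as about the same as in the gas phase. Which of the two continuum models is used, the conductor-like one or SMD, moves the barrier by no more than 0.5 kcal/mol for either solvent.

The charges are IAO charges. The labelled atoms are the six carbons C1, C2, C6, C7, C8 and C9 of the chain as drawn, and at them C9-C8 forms, C7-C1 breaks, C6-C8 drops to a single bond, C9-C2 drops to a single bond, C1-C6 rises to a double bond and C2-C7 rises to a double bond. The labelled atoms bear about as much charge, whatever its sign, at the transition state as at the reactant end of the path. Of every 100 steps computed alike whose labelled atoms bear about as much charge, signs aside, at the transition state, acetonitrile in the conductor-like model lowers the barrier in 48, leaves it about the same in 35 and raises it in 17: this step is one of the 35 with about the same barrier; in SMD acetonitrile leaves this step's barrier about the same.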